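Which bonds have to be made and broken in `COC[C@@:5](C1CC1)([C:4](=[O:7])[O-:9])[N+:10](=[O:8])[O-:2]>>COC[C:5](C1CC1)=[N+:10]([O-:8])[O-:2].[C:4](=[O:7])=[O:9]`? C4-C5 breaks, and no new bond joins two atoms that were apart. C5-N10 rises to a double bond, N10-O8 drops to a single bond, and O9-C4 rises to a double bond. C4 departs with O7 and O9 as `O=C=O`, and `COCC(C1CC1)=[N+]([O-])[O-]` remains. Two further groups are drawn on the carbon framework, a three-membered carbon ring and a methoxymethyl chain. As drawn, from left to right, this step is a loss of carbon dioxide from a nitroacetate anion.

A sceptic asks what has to be known about the saddle point of this step. How high does it stand? High in which energy, and counted from where? The same saddle point can be quoted in several ways, and a barrier means something definite once those choices are named. The convention has to come first. The setting, unless another is named: electronic energy, ωB97M-V/def2-TZVP//B3LYP-D3(BJ)/ma-def2-SVP (with p functions on hydrogen), a conductor-like polarizable continuum model of water, with a barrier measured from the reactant at its lowest located minimum; the geometries were optimised in that medium too.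

On that footing the saddle point stands at a barrier of 18.5 kcal/mol above the reactant at its lowest located minimum, in electronic energy at ωB97M-V/def2-TZVP//B3LYP-D3(BJ)/ma-def2-SVP (with p functions on hydrogen) in a conductor-like polarizable continuum model of water. That figure contains nothing of the vibrations. What happens once they enter? Zero-point energy is the energy of vibration that a molecule retains even at absolute zero. With that term counted, the calculation places the saddle point at a barrier of 16.8 kcal/mol above the reactant at its lowest located minimum, in electronic energy with zero-point energy at ωB97M-V/def2-TZVP//B3LYP-D3(BJ)/ma-def2-SVP (with p functions on hydrogen) in a conductor-like polarizable continuum model of water. As a correction on its own, going from electronic energy to electronic energy with zero-point energy at B3LYP-D3(BJ)/ma-def2-SVP (with p functions on hydrogen) in a conductor-like polarizable continuum model of water lowers the barrier, counted from the reactant at its lowest located minimum, by 1.7 kcal/mol.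

Enthalpy is the next kind to check. Here the saddle point comes out at a barrier of 16.9 kcal/mol above the reactant at its lowest located minimum, in enthalpy at ωB97M-V/def2-TZVP//B3LYP-D3(BJ)/ma-def2-SVP (with p functions on hydrogen) in a conductor-like polarizable continuum model of water. Free energy comes next, and it needs two further choices stated. Its plain harmonic form comes to a barrier of 16.8 kcal/mol above the reactant at its lowest located minimum, in free energy (harmonic, 1 atm) at ωB97M-V/def2-TZVP//B3LYP-D3(BJ)/ma-def2-SVP (with p functions on hydrogen) in a conductor-like polarizable continuum model of water. What of the low modes? Treated the other way, they give a barrier of 16.6 kcal/mol above the reactant at its lowest located minimum, in free energy (low modes after Grimme, 1 atm) at ωB97M-V/def2-TZVP//B3LYP-D3(BJ)/ma-def2-SVP (with p functions on hydrogen) in a conductor-like polarizable continuum model of water. And the standard state? Changed on the harmonic form, it gives a barrier of 16.8 kcal/mol above the reactant at its lowest located minimum, in free energy (harmonic, 1 M) at ωB97M-V/def2-TZVP//B3LYP-D3(BJ)/ma-def2-SVP (with p functions on hydrogen) in a conductor-like polarizable continuum model of water. With both choices switched, the figure is a barrier of 16.6 kcal/mol above the reactant at its lowest located minimum, in free energy (low modes after Grimme, 1 M) at ωB97M-V/def2-TZVP//B3LYP-D3(BJ)/ma-def2-SVP (with p functions on hydrogen) in a conductor-like polarizable continuum model of water.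

Where does the step lead? The path ends with a reaction energy of 5.1 kcal/mol between the minima at the two ends of the path, in electronic energy at B3LYP-D3(BJ)/ma-def2-SVP (with p functions on hydrogen) in a conductor-like polarizable continuum model of water. The step has a reaction energy of 8.5 kcal/mol between the minima at the two ends of the path, in electronic energy at ωB97M-V/def2-TZVP//B3LYP-D3(BJ)/ma-def2-SVP (with p functions on hydrogen) in a conductor-like polarizable continuum model of water.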